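Which end of the azide bonds to which carbon of the alkene, and how high is the barrier each way round?

Let us take this slowly and begin with the two molecules as drawn. The azide is `COC(=O)[N:3]=[N+:4]=[N-:5]`. N3 carries the ester group, N4 is the central nitrogen, and N5 is the bare terminal nitrogen. The alkene is `C[C:9]([N+](=O)[O-])=[CH2:8]`. C9 carries a methyl group and a nitro group, while C8 is the unsubstituted methylene end.

Each molecule therefore offers one end with substituents and one end without. Two new bonds must form, and the product is a ring of five atoms. There are two ways to pair the ends. One pairing, drawn as `COC(=O)[N:3]=[N+:4]=[N-:5].C[C:9]([N+](=O)[O-])=[CH2:8]>>COC(=O)[N:3]1[N:4]=[N:5][CH2:8][C@@:9]1(C)[N+](=O)[O-]`, joins N3 to C9 and N5 to C8. This is the path called substituted carbon at substituted nitrogen, and it ends in `COC(=O)N1N=NC[C@@]1(C)[N+](=O)[O-]`. The other pairing, drawn as `COC(=O)[N:3]=[N+:4]=[N-:5].C[C:9]([N+](=O)[O-])=[CH2:8]>>COC(=O)[N:3]1[N:4]=[N:5][C@:9](C)([N+](=O)[O-])[CH2:8]1`, joins N3 to C8 and N5 to C9. This is the path called substituted carbon at terminal nitrogen, and it ends in `COC(=O)[N:3]1[CH2:8][C@@:9](C)([N+](=O)[O-])[N:5]=[N:4]1`. Put your finger on C9 in each product: its ring neighbour is N3 in the one and N5 in the other. On either path, C8-C9 drops to a single bond, and N3-N4 drops to a single bond as well.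

Now, what would one expect from these structures alone? The forecaster reasoned that the ester group would drain density from N3 and concentrate donor character at N5, mistaking N5 for the nucleophilic end, which in an azide is the substituted nitrogen, N3. The forecaster reasoned that the nitro group would withdraw from C9 and would leave C8 as the electrophilic site. From the mistaken premise about N5, the forecaster argued that N5 to C8 would be the matched combination, which would force N3 onto C9. The ester-bearing nitrogen would have to approach the carbon with the methyl and nitro groups, but the forecaster judged that the supposed electronic matching would decide. The forecaster expected that the path of substituted carbon at substituted nitrogen would have the lower barrier.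

The setting, unless another is named: electronic energy, ωB97M-V/def2-TZVP//B3LYP-D3(BJ)/def2-SVP, the gas phase, with a barrier measured from the separated molecules. As to the barriers of the two paths, the blind forecast that the substituted carbon at substituted nitrogen path would have the lower barrier does not hold: the barrier in electronic energy above the separated molecules at ωB97M-V/def2-TZVP//B3LYP-D3(BJ)/def2-SVP in the gas phase on the substituted carbon at terminal nitrogen path, 19.5 kcal/mol, and that on the substituted carbon at substituted nitrogen path, 20.2 kcal/mol, are about the same.

Now walk along each path to its transition state, where the reacting atoms form a ring of five atoms. The two forming bonds are the thing to watch. By bond order is meant the Wiberg bond order in the IAO basis, at B3LYP-D3(BJ)/def2-SVP. Take the pairing that joins N3 to C9: N3-C9 stands at 31% of its change in bond order at the transition state of the substituted carbon at substituted nitrogen path, and N5-C8 stands at 41% of its change in bond order. Now the alternative pairing: N3-C8 stands at 38% of its change in bond order at the transition state of the substituted carbon at terminal nitrogen path, and N5-C9 stands at 30% of its change in bond order.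

What do those shares tell us about the place of the saddle point on the way? The transition state is early in both paths. Side by side, the two paths are about the same in the mean share of their change in bond order that the two forming bonds have made and the synchronicity, all at the transition state.

What stands between the two barriers, then? The barrier in electronic energy above the separated molecules at ωB97M-V/def2-TZVP//B3LYP-D3(BJ)/def2-SVP in the gas phase of the substituted carbon at substituted nitrogen path and that of the substituted carbon at terminal nitrogen path lie 0.7 kcal/mol apart, which counts as about the same. The substituted carbon at terminal nitrogen path and the substituted carbon at substituted nitrogen path lie too close to name a winner.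

Turning to the two products, the reaction energy in electronic energy between the separate, relaxed molecules of the two sides at ωB97M-V/def2-TZVP//B3LYP-D3(BJ)/def2-SVP in the gas phase on the substituted carbon at terminal nitrogen path, -29.2 kcal/mol, is higher than that on the substituted carbon at substituted nitrogen path, -31.4 kcal/mol. One further pair of barriers remains, and the barrier in electronic energy above the separated molecules at B3LYP-D3(BJ)/def2-SVP in the gas phase on the substituted carbon at terminal nitrogen path, 12.8 kcal/mol, and that on the substituted carbon at substituted nitrogen path, 12.8 kcal/mol, are about the same.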